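Start with the left-hand molecule, `COC(=O)[N-:6][N+:7](C)=[CH2:5]`. Its chain runs from a methylene end, C5, through N7 to N6. C5 carries two hydrogens and nothing else, and it is joined to N7 by a double bond. N7 bears a methyl group and a formal positive charge. N6 bears a formal negative charge and a methoxycarbonyl group. The other molecule, `c1ccc([C:4]#[CH:9])nc1`, has a terminal triple bond, C9-C4. C9 carries a hydrogen, and C4 carries a pyridine ring, joined through the ring carbon next to the ring nitrogen.

The whole step reads `COC(=O)[N-:6][N+:7](C)=[CH2:5].c1ccc([C:4]#[CH:9])nc1>>COC(=O)[N:6]1[N:7](C)[CH2:5][CH:9]=[C:4]1c1ccccn1`. As drawn, from left to right, this step is a 1,3-dipolar cycloaddition of an azomethine imine to an alkyne. Two bonds form, C5-C9 and N6-C4, and they close a ring. The product has a five-membered ring. C5-N7 drops to a single bond, and C9-C4 is drawn as a double bond in the product, with C4 still carrying the pyridine ring and N6 the methoxycarbonyl group. The methyl group stays on N7 in the product.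

From here on, barriers are counted from the complex of the two partners; unless something else is named they are given in electronic energy, in the gas phase, at B3LYP-D3(BJ)/def2-SVP. Likewise, the charges are IAO charges and the bond orders are of Wiberg's kind, in the IAO basis. Along the climb, the atoms to look at are C5 and C9, then N6 and C4. 25% into the stretch of the path in which the bonds change, the electronic energy at B3LYP-D3(BJ)/def2-SVP in the gas phase stands at 9.3 kcal/mol above the complex of the two partners; C5-C9 is 2.21 Å long (bond order 0.29), N6-C4 is 2.50 Å long (0.15).

Where does the transition state lie on this stretch? The transition state comes at 28% of the stretch of the path in which the bonds change.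

How high does it stand? The climb comes out as a barrier of 9.4 kcal/mol in electronic energy above the complex of the two partners at B3LYP-D3(BJ)/def2-SVP in the gas phase. Beside that figure stands a barrier of 12.9 kcal/mol in electronic energy above the complex of the two partners at ωB97M-V/def2-TZVP//B3LYP-D3(BJ)/def2-SVP in the gas phase.

Which of the two forming bonds, C5-C9 or N6-C4, has come further at that point? At the transition state, C5-C9 is further along than N6-C4.

How far have the two bonds come by then? The two forming bonds have made 24% of their change in bond order at the transition state, on average: by that measure (under 40% early, over 60% late) it is early; where it lies on the way, in per cent of the stretch, is another measure.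

Now look again at N6 and C4, and at C5 and C9. 76% into the stretch of the path in which the bonds change, the electronic energy at B3LYP-D3(BJ)/def2-SVP in the gas phase stands at 17.3 kcal/mol below the complex of the two partners; C5-C9 is 1.56 Å long (bond order 0.94), N6-C4 is 1.91 Å long (0.65). The point at 76% of that stretch is not the path's end: its energy stands 38.2 kcal/mol above the minimum at the product end of the path. The step as a whole has a reaction energy in electronic energy between the minima at the two ends of the path at B3LYP-D3(BJ)/def2-SVP in the gas phase that comes to -55.5 kcal/mol.

Do the two new bonds change together, or one after the other? Along the path N6-C4 lags behind C5-C9.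

Where does each bond reach the middle of its change? C5-C9 is half changed at 36% of the stretch of the path in which the bonds change, and N6-C4 is half changed at 67% of that stretch.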